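The forecaster thought at once of a hydrogen passing from one end of a diene chain to the other. The drawn reactant is `CO[C:7](=[CH2:8])/[CH:3]=[CH:5]\[CH3:1]`. C8 and C7 make up the end alkene, and C7 also bears the methoxy group. C7 is joined to C3, C3 is doubly bonded to C5, and C5 carries the methyl carbon C1 with H1 on it. The product is `CO/[C:7]([CH3:8])=[CH:3]/[CH:5]=[CH2:1]`.

Which bonds have to change? H1-C1 breaks and H1-C8 forms. C1-C5 rises to a double bond and C3-C7 rises to a double bond. C5-C3 drops to a single bond and C7-C8 drops to a single bond. Five carbon atoms and the hydrogen make a ring of six atoms across which the shift runs.

Where along the way would the transition state lie? The forecaster reasoned that the carbon skeleton is hardly altered, so the two sides should lie close in energy. It reasoned that both changing bonds join a hydrogen to carbon ends of like kind. The forecaster concluded that the transition state should be central.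

How long would the two bonds to H1 be there? The forecaster expected the hydrogen to be shared almost equally between C1 and C8. It guessed that the bond to C1 would be slightly the longer of the two, and it mistakenly thought that this would reflect a product side somewhat lower in energy, which by the Hammond postulate would instead favour an earlier transition state with a shorter bond to C1.

How high would the barrier be? The forecaster thought that the methoxy group on C7 could stabilise the cyclic array somewhat. It expected a high barrier all the same, since a hydrogen would have to pass between two carbon atoms through a tight ring.

Now the geometry from the calculation. The saddle point has 1.46 Å for H1-C8 and 1.42 Å for H1-C1 at the transition state. For reference, the calculation gives an H1-C1 distance of 1.10 Å at the reactant end of the path and an H1-C8 distance of 1.10 Å at the product end of the path.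

How far have the bonds changed at that point? A word on the quantities: charges are IAO charges and bond orders are Wiberg bond orders in the IAO basis, at B3LYP-D3(BJ)/def2-SVP. The calculation gives an H1-C1 bond order of 0.48 at the transition state and an H1-C8 bond order of 0.45. By that measure, the two forming and breaking bonds have made 49% of their change in bond order on average. In the carbon chain the calculation finds a C1-C5 bond order of 1.37, a C5-C3 bond order of 1.49 and a C3-C7 bond order of 1.35. On the course of the shift, along the path H1-C1 and H1-C8 change together.

What does the passage cost? For the energies, the level is ωB97M-V/def2-TZVP//B3LYP-D3(BJ)/def2-SVP in the gas phase and the energies are given in electronic energy, unless something else is named; a barrier is counted from the reactant at its lowest located minimum. The calculation gives a barrier of 39.0 kcal/mol in electronic energy above the reactant at its lowest located minimum at ωB97M-V/def2-TZVP//B3LYP-D3(BJ)/def2-SVP in the gas phase. For the whole step it gives a reaction energy of -2.7 kcal/mol in electronic energy between the separate, relaxed molecules of the two sides at ωB97M-V/def2-TZVP//B3LYP-D3(BJ)/def2-SVP in the gas phase.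

The guesses can now be taken one at a time. On the place of the saddle point: the blind forecast that the transition state would be central holds: this is a central transition state. On the new bond: the blind forecast of 1.40 Å for H1-C8 at the transition state came out 0.06 Å too short, which counts as a hit. On the old bond: the forecast of 1.42 Å for H1-C1 came out exactly right, which counts as a hit. On the height: the blind forecast of 34.0 kcal/mol for the barrier in electronic energy above the reactant at its lowest located minimum at ωB97M-V/def2-TZVP//B3LYP-D3(BJ)/def2-SVP in the gas phase came out 5.0 kcal/mol too low.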